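`CC(C)C[C:3](=[CH2:5])[CH2:7][N:4]=[N+:2]=[N-:8]`

N8-C5 has to form and N4-C7 has to break in `CC(C)C[C:3](=[CH2:5])[CH2:7][N:4]=[N+:2]=[N-:8]>>CC(C)C[C:3]([CH2:5][N:8]=[N+:2]=[N-:4])=[CH2:7]`. Read from the left, the three nitrogens N4, N2 and N8 form a chain attached to C7 through N4. Read on the right, the same chain is attached to C5 through N8, and N2 stays in the middle of it. C3 carries the isobutyl chain and stands between C5 and C7 on both sides. C7-C3 rises to a double bond and C3-C5 drops to a single bond, so the carbon-carbon double bond passes from one side of C3 to the other. As drawn, from left to right, this step is a [3,3]-sigmatropic shift of an allylic azide (Winstein rearrangement). The molecules on the two sides of this step are the same, though atoms have changed places: the step is degenerate.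

How high does the saddle point between these two ends lie? From which point on the energy surface is that height counted? And what becomes of the number when the same structures are taken to other levels of theory, or from the gas phase into a continuum solvent? A discussion of "the barrier" in this case has to state its terms, and here they are these: unless something else is named, an energy here is an electronic energy at ωB97M-V/def2-TZVP on geometries from B3LYP-D3(BJ)/def2-SVP in the gas phase and a barrier is counted from the reactant at its lowest located minimum. On those terms the calculation arrives at a 27.7 kcal/mol barrier above the reactant at its lowest located minimum, in electronic energy at ωB97M-V/def2-TZVP//B3LYP-D3(BJ)/def2-SVP in the gas phase.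

The end of the path offers a starting point of its own, and there the same saddle point stands at a 28.0 kcal/mol barrier above the minimum at the reactant end of the path, in electronic energy at ωB97M-V/def2-TZVP//B3LYP-D3(BJ)/def2-SVP in the gas phase. What has been changed between these two statements is the zero alone.

The level of theory is the next thing to vary, with the geometries left untouched. One set of structures, the saddle point and the minima on both sides as optimised at B3LYP-D3(BJ)/def2-SVP, gives a barrier in electronic energy above the reactant at its lowest located minimum in the gas phase of 26.4 kcal/mol at B3LYP-D3(BJ)/def2-SVP, 23.6 kcal/mol at B3LYP-D3(BJ)/def2-TZVP, 29.4 kcal/mol at ωB97X-D/6-311+G(d,p), 29.5 kcal/mol at ωB97X-D/def2-TZVP and 27.7 kcal/mol at ωB97M-V/def2-TZVP. Each of the other levels can also be set against the level of the geometry itself. For the first comparison, going from B3LYP-D3(BJ)/def2-SVP to B3LYP-D3(BJ)/def2-TZVP//B3LYP-D3(BJ)/def2-SVP, in electronic energy in the gas phase, lowers the barrier, counted from the reactant at its lowest located minimum, by 2.8 kcal/mol. A second comparison starts from the same place: going from B3LYP-D3(BJ)/def2-SVP to ωB97X-D/6-311+G(d,p)//B3LYP-D3(BJ)/def2-SVP, in electronic energy in the gas phase, raises the barrier, counted from the reactant at its lowest located minimum, by 3.0 kcal/mol. The third reads in the same form: going from B3LYP-D3(BJ)/def2-SVP to ωB97X-D/def2-TZVP//B3LYP-D3(BJ)/def2-SVP, in electronic energy in the gas phase, raises the barrier, counted from the reactant at its lowest located minimum, by 3.1 kcal/mol.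

The medium comes last. For one polar continuum description, going from the gas phase to a conductor-like polarizable continuum model of acetonitrile at B3LYP-D3(BJ)/def2-SVP, in electronic energy, lowers the barrier, counted from the reactant at its lowest located minimum, by 2.1 kcal/mol. A second description of the same solvent has its own figure: going from the gas phase to the SMD (solvation model based on density) continuum model of acetonitrile at B3LYP-D3(BJ)/def2-SVP, in electronic energy, lowers the barrier, counted from the reactant at its lowest located minimum, by 2.2 kcal/mol. A further solvent enters the calculation as well: going from the gas phase to a conductor-like polarizable continuum model of toluene at B3LYP-D3(BJ)/def2-SVP, in electronic energy, lowers the barrier, counted from the reactant at its lowest located minimum, by 1.1 kcal/mol.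

There remains the place where the step leads, the far end of the path. The step has a reaction energy that comes to 1.1 kcal/mol between the minima at the two ends of the path, in electronic energy at B3LYP-D3(BJ)/def2-SVP in the gas phase. It also has a reaction energy that comes to 1.1 kcal/mol between the minima at the two ends of the path, in electronic energy at ωB97M-V/def2-TZVP//B3LYP-D3(BJ)/def2-SVP in the gas phase.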